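The trifluoromethyl member is drawn as `Br[C:1]([CH:6]=[CH2:8])=[CH2:5].FC(F)(F)[CH:7]=[O:2]>>FC(F)(F)[C@@H:7]1[CH2:8][CH:6]=[C:1](Br)[CH2:5][O:2]1`, and the cyclopropyl member as `Br[C:1]([CH:6]=[CH2:8])=[CH2:5].C1CC1[CH:7]=[O:2]>>Br[C:1]1=[CH:6][CH2:8][C@@H:7](C2CC2)[O:2][CH2:5]1`. The two reactions shown share their class: either one, taken from left to right as drawn, is a hetero-Diels-Alder reaction of a diene with a heterodienophile.

Common to the trifluoromethyl member and the cyclopropyl member is the diene on the left-hand side: a chain of the four carbons C5, C1, C6 and C8, with double bonds C1-C5 and C8-C6 and a bromine on C1. Its partner on that side is in each case an aldehyde, whose carbon C7 carries a double bond to O2. Common as well is the change of bonds. The right-hand side of each reaction is a six-membered ring of C7, C8, C6, C1, C5 and O2, and it has two bonds that the left-hand side lacks: C8-C7 and C5-O2. No bond breaks outright in the drawing. C8-C6, C1-C5 and C7-O2 each drop to a single bond, and C6-C1 rises to a double bond. The one group changed stands on C7: the trifluoromethyl member carries a trifluoromethyl group there, the cyclopropyl member a cyclopropyl group. On the left-hand side this group is bonded to the aldehyde carbon, next to O2. On the right-hand side it is bonded to the same C7, now a ring atom joined to both O2 and C8. On either side the group thus stands directly on an atom whose bonds change, while C5 and C1 lie further off.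

Either member's reaction energy is a difference between the separate, relaxed molecules of the two sides: right-hand side less left-hand side; the level B3LYP-D3(BJ)/def2-SVP and electronic energy are common to the four reaction energies; lower means more negative or less positive, and a lower member is named only where the two differ by more than 1.0 kcal/mol; in the solvent model no structure is relaxed again: reactants and products stand as optimised in the gas phase. The trifluoromethyl member's reaction energy in the gas phase amounts to -36.5 kcal/mol, the cyclopropyl member's to -24.2 kcal/mol, so that the trifluoromethyl member lies 12.3 kcal/mol lower. The trifluoromethyl member has a reaction energy of -35.1 kcal/mol in a conductor-like polarizable continuum model of acetonitrile, the cyclopropyl member one of -21.9 kcal/mol; the trifluoromethyl member's reaction energy is the lower of the two, by 13.2 kcal/mol. Subtracting the trifluoromethyl member's reaction energy from the cyclopropyl member's gives the energy of a formal exchange: the cyclopropyl member's reaction forwards, the trifluoromethyl member's backwards. On going from the gas phase to the conductor-like model of acetonitrile the reaction energy of the trifluoromethyl member shifts by +1.4 kcal/mol, the one of the cyclopropyl member by +2.3 kcal/mol; the difference reads +12.3 kcal/mol in the gas phase and +13.2 kcal/mol in the conductor-like model of acetonitrile and so changes by 0.9 kcal/mol. Within the class (479 counted pairs from 470 reactions), 0.6 kcal/mol is the median size of a difference's change, 2.1 kcal/mol that of a reaction energy's shift; in eight pairs out of ten the change is 1.3 kcal/mol or less; a lower member can be named in the gas phase in 337 pairs: in the conductor-like model of acetonitrile the same member is lower in 318, the other in 1, and the call is too close in 18; this pair was itself counted. On a further pair from this class, estimate the difference in the conductor-like model of acetonitrile by the one in the gas phase; eight times out of ten the two lie within 1.3 kcal/mol; the ranking is kept in 318 of 337 ranked pairs; for a single reaction energy the median shift is 2.1 kcal/mol, two times the difference's 0.6 kcal/mol or more; whether the continuum model is right in itself, these counts do not say. In this pair the difference changes by 0.9 kcal/mol, within the rule's 1.3 kcal/mol; and the trifluoromethyl member keeps the lower reaction energy from the gas phase to the conductor-like model of acetonitrile.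

How often such an estimate holds was counted on some computed cases of the class; for further cases it may hold less often.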